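`CC(=O)[C:1]1([O:4]C)[O:8][CH:5]1O`

A: One group differs between the two epoxides. C1 carries an acetyl group in `CC(=O)[C:1]1([O:4]C)[O:8][CH:5]1O` and an ethynyl group in `C#C[C:1]1([O:4]C)[O:8][CH:5]1O`. All other atoms are alike.

B: Where does that group sit relative to the reacting atoms?

A: Directly on C1, an atom of the three-membered ring that also holds the methoxy oxygen O4. In the step `CC(=O)[C:1]1([O:4]C)[O:8][CH:5]1O>>CC(=O)[C:1](=[O:8])[CH:5](O)[O:4]C` the bond C1-O4 breaks, C5-O8 breaks and C5-O4 forms. The methoxy group moves from C1 to C5, and the ring oxygen O8 ends as a ketone oxygen on C1. The four reacting atoms make a ring of four at the transition state.

B: How high is the climb for each member, and which bonds carry the change?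

A: A convention is needed here: energies are given in electronic energy at ωB97M-V/def2-TZVP//B3LYP-D3(BJ)/def2-SVP in the gas phase, unless something else is named, and a barrier is counted from the minimum at the reactant end of the path. The calculation finds that from the ethynyl member to the acetyl member the barrier in electronic energy above the minimum at the reactant end of the path at ωB97M-V/def2-TZVP//B3LYP-D3(BJ)/def2-SVP in the gas phase goes down by 10.2 kcal/mol, from 41.2 kcal/mol to 31.0 kcal/mol.

B: C1 bears the varied group. What about its bond to O4, and the ring bond C5-O8?

A: For reading bond changes, the bond orders are of Wiberg's kind, in the IAO basis, at B3LYP-D3(BJ)/def2-SVP. The calculation finds that the two members are about the same in the C5-O8 distance, the C1-O4 distance and the share of its change in bond order that C1-O4 has made, all at the transition state.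

B: Yet how far has C5-O8 gone in bond order?

A: The calculation gives that the share of its change in bond order that C5-O8 has made at the transition state of the ethynyl member, 83%, is smaller than that at the transition state of the acetyl member, 89%.

B: And the new bond at C5?

A: According to the calculation, C5-O4 at the transition state of the ethynyl member, 2.15 Å, is shorter than that bond at the transition state of the acetyl member, 2.20 Å. In bond order, C5-O4 has covered 16% of the way to its product bond order at the transition state of the acetyl member, while C5-O4 has covered 21% of the way to its product bond order at the transition state of the ethynyl member.

B: Within each member, which bond is further along?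

A: For the acetyl member the calculation finds that at the transition state of the acetyl member, C5-O8 is further along than C1-O4, and C1-O4 is further along than C5-O4 at the transition state of the acetyl member. For the ethynyl member it finds that C5-O8 is further along than C1-O4 at the transition state of the ethynyl member, and C5-O8 is further along than C5-O4 at the transition state of the ethynyl member.

B: Where on the path do the two saddle points lie?

A: By the calculation, the transition state is central in both members.

B: Where does the step end in energy?

A: The calculation gives that the reaction energy in electronic energy between the minima at the two ends of the path at ωB97M-V/def2-TZVP//B3LYP-D3(BJ)/def2-SVP in the gas phase for the acetyl member, -15.7 kcal/mol, is lower than that for the ethynyl member, -13.5 kcal/mol.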